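Student: Looking at `[CH:3]#[N+:6][NH-:1].C[Si](C)(C)O[CH:8]=[CH2:2]>>C[Si](C)(C)O[C@@H:8]1[NH:1][N:6]=[CH:3][CH2:2]1`, which bonds are made and broken between the labelled atoms, and what do I carry over to a further step of this sort?

Tutor: Two bonds have to be made, C3-C2 and N1-C8, and no pair of atoms comes apart completely. The step drawn here, read from left to right, is a 1,3-dipolar cycloaddition of a nitrile imine to an alkene. The left-hand molecule, `[CH:3]#[N+:6][NH-:1]`, is a nitrile imine with hydrogen at both ends: C3 carries one hydrogen and is triple-bonded to N6, which bears the formal positive charge, and N1 carries the other hydrogen and the formal negative charge. Its partner, `[CH2:2]=[CH:8]O[Si](C)(C)C`, is a vinyl ether: C8 carries one hydrogen and the oxygen of the trimethylsilyloxy group, and C2 is a methylene end, double-bonded to C8. On the product side stands `C[Si](C)(C)O[C@H:8]1[CH2:2][CH:3]=[N:6][NH:1]1`, a neutral five-membered ring of C8, N1, N6, C3 and C2. C3-N6 drops from a triple to a double bond, and C2-C8 drops to a single bond. In the product C8 is a stereocentre, drawn as one configuration, with the oxygen, a hydrogen, N1 and C2 around it.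

The energies are electronic, in the gas phase; each reaction energy is taken between the separate, relaxed molecules of the two sides; both levels are run on one set of geometries, from B3LYP-D3(BJ)/def2-SVP. This step's reaction energy reads -66.5 kcal/mol at B3LYP-D3(BJ)/def2-SVP and -71.3 kcal/mol at ωB97M-V/def2-TZVP; that is a shift of -4.8 kcal/mol. Over 323 counted steps of this class, the same change of level shifts the reaction energy by -5.1 kcal/mol in the median, by -6.4 kcal/mol to -2.9 kcal/mol in eight of ten; this step, one of those counted, lies inside that span. As to a further step of the class, its reaction energy at B3LYP-D3(BJ)/def2-SVP less 5.1 kcal/mol stands for the one at ωB97M-V/def2-TZVP, with a margin of 2.2 kcal/mol (how far the span above reaches from its median); the margin is on the shift between the two levels alone, not on how accurate either level is. On this step: -66.5 kcal/mol less 5.1 kcal/mol gives -71.6 kcal/mol; the value computed at ωB97M-V/def2-TZVP is -71.3 kcal/mol, 0.3 kcal/mol away, inside the margin.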